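`CC(=O)[C:9]#[N+:6][O-:8].COC(OC)[CH:7]=[CH2:3]`

Notes to self on this cycloaddition. The ring in which everything changes runs C9, N6, O8, C3, C7: at the saddle point the reacting atoms form a ring of five. Three of them come from `CC(=O)[C:9]#[N+:6][O-:8]`, where C9 carries the acetyl group, N6 has the formal positive charge and O8 the formal negative one. The other two come from the alkene `COC(OC)[CH:7]=[CH2:3]`, where C7 bears the dimethoxymethyl group and C3 is the plain methylene end.

Reading the drawn structures: C9-C7 forms and O8-C3 forms, which closes the ring of `COC(OC)[C@@H:7]1[C:9](C(C)=O)=[N:6][O:8][CH2:3]1`. The triple bond C9-N6 ends as a double bond in the product, and C7-C3 drops to a single bond. In this regiochemistry the substituted alkene carbon ends up next to the acetyl-bearing carbon, and the oxygen is attached to the methylene end. C7 becomes a stereocentre.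

The saddle point and the minima on both sides were optimised at B3LYP-D3(BJ)/def2-SVP in the gas phase; every other level is a single point on those structures. Questions I want answered for later: how high is the barrier at the level of the optimisation? What do the other two levels say for the same saddle point? What does each say about the reaction energy? By how much does each barrier differ from that of the geometry's own level?

Convention before any energy: what follows is electronic energy at B3LYP-D3(BJ)/def2-SVP in the gas phase wherever nothing else is named, with each barrier counted from the separated molecules.

Barriers: with the saddle point and the minima on both sides kept as optimised at B3LYP-D3(BJ)/def2-SVP, the barrier in electronic energy above the separated molecules in the gas phase comes to 4.9 kcal/mol at B3LYP-D3(BJ)/def2-SVP, 10.8 kcal/mol at B3LYP/6-31G(d) and 12.5 kcal/mol at M06-2X/def2-TZVP.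

Reaction energies next, in the same order of levels. The geometry's own level yields a reaction energy of -50.0 kcal/mol in electronic energy between the separate, relaxed molecules of the two sides at B3LYP-D3(BJ)/def2-SVP in the gas phase. The single point with the same functional name comes out as a reaction energy of -46.2 kcal/mol in electronic energy between the separate, relaxed molecules of the two sides at B3LYP/6-31G(d)//B3LYP-D3(BJ)/def2-SVP in the gas phase. The third level has a reaction energy of -51.9 kcal/mol in electronic energy between the separate, relaxed molecules of the two sides at M06-2X/def2-TZVP//B3LYP-D3(BJ)/def2-SVP in the gas phase.

Now the shifts of the barrier against the geometry's own level. In electronic energy in the gas phase, the change from B3LYP-D3(BJ)/def2-SVP to B3LYP/6-31G(d)//B3LYP-D3(BJ)/def2-SVP raises the barrier, counted from the separated molecules, by 6.0 kcal/mol. In electronic energy in the gas phase, the change from B3LYP-D3(BJ)/def2-SVP to M06-2X/def2-TZVP//B3LYP-D3(BJ)/def2-SVP raises the barrier, counted from the separated molecules, by 7.6 kcal/mol.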